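Let's start with what you can read straight off the drawing, the groups on and next to the reacting atoms: `C1COC([C:4]#[N+:9][S-:5])O1.COC(=O)[C:1]#[C:3]C(F)(F)F>>COC(=O)[c:1]1[c:4](C2OCCO2)[n:9][s:5][c:3]1C(F)(F)F`. The step drawn here, read from left to right, is a 1,3-dipolar cycloaddition of a nitrile sulfide to an alkyne.

What do you have on the left? The nitrile sulfide `[S-:5][N+:9]#[C:4]C1OCCO1` holds an unbranched chain of three reacting atoms, C4, N9 and S5. C4 is joined to N9 by a triple bond, and N9 is joined to S5. N9 carries a formal positive charge, S5 carries a formal negative charge, and S5 is the end of the chain, with nothing further on it. C4 bears the one substituent, a dioxolane ring. That ring has five atoms, two of them oxygen, and it is attached through the carbon that stands between the two oxygens.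

And the other molecule, `COC(=O)[C:1]#[C:3]C(F)(F)F`? Its reacting atoms, C1 and C3, are joined by a triple bond, and neither of them bears a hydrogen. C1 bears a methyl ester group, and C3 bears a trifluoromethyl group.

Which bonds change? Two bonds form, C4-C1 and S5-C3. Look at the pairing: the carbon with the dioxolane ring bonds to the carbon with the ester group, and the sulfur bonds to the carbon with the trifluoromethyl group. C4-N9 and C1-C3 are each drawn triple on the left, and neither stays triple on the right.

What is new in the product? A five-membered ring of three carbons, one nitrogen and one sulfur, and the formal charges are gone.

Barriers from the complex of the two partners, in electronic energy, in the gas phase, on geometries optimised at B3LYP-D3(BJ)/def2-SVP. From the separated molecules this step's barrier at B3LYP-D3(BJ)/def2-SVP reads -3.9 kcal/mol: the minus sign means that the saddle point lies below them; they first bind to a complex 10.6 kcal/mol below them, and from that complex the barriers here are counted. One caution: in a basis of this size each partner borrows the other's basis functions once the two are close, which lowers the complex and the transition state by a few kcal/mol against the separated molecules (basis-set superposition). The barrier of this step: 6.7 kcal/mol at B3LYP-D3(BJ)/def2-SVP; 7.6 kcal/mol at ωB97M-V/def2-TZVP; the move, +0.9 kcal/mol. Among the 363 steps of its class computed alike the median move is +2.1 kcal/mol; between +0.8 kcal/mol and +3.1 kcal/mol lie eight of ten: this step lies inside that span. Add the class's median to a barrier at B3LYP-D3(BJ)/def2-SVP: in eight of ten or more of these steps the sum lay within 1.3 kcal/mol of the barrier at ωB97M-V/def2-TZVP; on a next step of the class allow for as much. For this step too the sum came within the allowance: 8.8 kcal/mol, 1.2 kcal/mol from its barrier at ωB97M-V/def2-TZVP; without the median added the miss is 0.9 kcal/mol; this step is itself among the 363 steps counted.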